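The bonds to be made and broken stand in the reaction as drawn, `C[C:4]1=[C:2](c2cccc([N+](=O)[O-])c2)[CH2:5][O:9][S@:1](=O)[CH2:3]1>>C[C:4]([C:2](c1cccc([N+](=O)[O-])c1)=[CH2:5])=[CH2:3].O=[S:1]=[O:9]`: C3-S1 and C5-O9 break, and C3-C4, C2-C5 and O9-S1 each rise to a double bond.

The step drawn here, read from left to right, is a retro-hetero-Diels-Alder loss of sulfur dioxide from a sultine to a diene.

The sultine is a six-membered ring running S1, O9, C5, C2, C4, C3 and back to S1. S1 is a stereocentre and carries an exocyclic oxygen atom in a double bond, beside its ring bonds to O9 and C3. O9 joins S1 to the methylene carbon C5, and C3 is another methylene carbon, between S1 and C4. C4 and C2 share the ring double bond; C4 bears a methyl group, and C2 bears a phenyl ring with a nitro group in the meta position. In the open-chain diene, C3 and C5 are terminal methylene carbons and C4-C2 drops to a single bond. S1 now bears two oxygen atoms, O9 and the exocyclic one, as sulfur dioxide. At the saddle point the reacting atoms form a ring of six atoms, and the transition state is endo.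

The two barriers are taken from the reactant at its lowest located minimum; one level serves throughout, B3LYP-D3(BJ)/def2-SVP in the gas phase, for geometries and harmonic frequencies too; in this class one molecule passes through the saddle point.

A barrier with zero-point energy is the electronic barrier plus the change in the energy that vibrations retain at absolute zero.

This step's barrier goes from 17.6 kcal/mol in electronic energy to 16.0 kcal/mol with zero-point energy: by -1.6 kcal/mol.

324 of this class's steps give a median correction of -1.7 kcal/mol; their middle four fifths span -1.9 kcal/mol to -1.5 kcal/mol; the step told here lies inside that range.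

To estimate a further step of this class, take 1.7 kcal/mol off its electronic barrier and expect to be within 0.2 kcal/mol, as for at least four in five counted steps.

17.6 kcal/mol less 1.7 kcal/mol leaves 15.9 kcal/mol; computed: 16.0 kcal/mol; the gap, 0.1 kcal/mol, lies inside the margin.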